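We begin with what the forecaster could see: two structures, the bonds that change, the level and the medium, and no number of the calculation. Let us draw the same things on the board. Partner A is `C[C:7](N)=[O:9]`, which bears C7 and O9, and partner B is `N#[C:2][O:8]N`, which bears C2 and O8. In partner A, C7 carries a methyl group, an amino group and a double bond to O9. In partner B, C2 is triply bonded to its nitrogen and singly bonded to O8, and O8 carries an amino group. In the product, C7 carries four single bonds: to the methyl group, to the amino group, to O8 and to O9. O9 now reaches over to C2, and C2 keeps its triple bond to nitrogen. Reading across the arrow, two bonds form and one breaks. C7-O8 forms, O9-C2 forms and O8-C2 breaks, while C7-O9 drops to a single bond. At the transition state the reacting atoms C7, O9, C2 and O8 form a ring of four atoms.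

Now the forecaster's reasoning, from those drawings alone. The forecaster pictured a four-center exchange with all the bonding rearranged in one move. It reasoned that such a cyclic array should suffer poor overlap between the carbonyl pi bond and the sigma bond being broken. It also argued that C7 should be reluctant to accept O8, since that would cost the nitrogen on C7 its donation into the carbonyl. From those two costs the forecaster judged how high the barrier should be. The forecaster expected C7-O8 to be still long at the transition state, and it expected O8-C2 to be stretched past its normal length yet unbroken. The forecaster judged that the product would have no strong stabilisation, so the step should run thermoneutral to somewhat uphill. It concluded that this would push the transition state to the middle of the path.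

Now we turn to the calculation, and to the height of the climb. What follows is electronic energy at ωB97M-V/def2-TZVP on geometries from B3LYP-D3(BJ)/def2-SVP in the gas phase wherever nothing else is named, with each barrier counted from the separated molecules. On the geometries optimised at B3LYP-D3(BJ)/def2-SVP, the saddle point's and those of the minima on both sides, the barrier in electronic energy above the separated molecules in the gas phase comes to 40.3 kcal/mol at B3LYP-D3(BJ)/def2-SVP, 44.3 kcal/mol at M06-2X/def2-TZVP and 43.1 kcal/mol at ωB97M-V/def2-TZVP. For the height of the climb, the blind forecast of 43.0 kcal/mol for the barrier in electronic energy above the separated molecules at ωB97M-V/def2-TZVP//B3LYP-D3(BJ)/def2-SVP in the gas phase was 0.1 kcal/mol too low, which counts as a hit.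

Before the geometry, we look at the frontier orbitals of the two molecules. The calculation places the HOMO of partner A at -6.8 eV at B3LYP-D3(BJ)/def2-SVP and the LUMO of partner B at -0.6 eV at B3LYP-D3(BJ)/def2-SVP. On the other pairing it places the HOMO of partner B at -8.5 eV at B3LYP-D3(BJ)/def2-SVP and the LUMO of partner A at 0.8 eV at B3LYP-D3(BJ)/def2-SVP. Which pairing lies closer? The gap from the HOMO of partner A to the LUMO of partner B at B3LYP-D3(BJ)/def2-SVP, 6.2 eV, is smaller than the gap from the HOMO of partner B to the LUMO of partner A at B3LYP-D3(BJ)/def2-SVP, 9.4 eV.

Next we take the ring bond by bond, beginning with the one that breaks. On the board we write O8-C2 measuring 1.29 Å at the reactant end of the path, and beside it O8-C2 measuring 1.57 Å at the transition state. The forecast of 1.76 Å for O8-C2 was 0.19 Å too long.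

We move across the ring to the carbon-oxygen bond that closes onto C7. Here we write C7-O8 measuring 1.41 Å at the product end of the path, and beside it C7-O8 measuring 1.95 Å at the transition state. The forecast of 1.98 Å for C7-O8 was 0.03 Å too long, which counts as a hit.

That leaves the other forming bond, where the optimised structure has O9-C2 measuring 1.48 Å, and the path ends with O9-C2 measuring 1.28 Å at the product end of the path.

To ask how far each bond has come, we need a common measure, and the bond orders are of Wiberg's kind, in the IAO basis and the charges are IAO charges, at B3LYP-D3(BJ)/def2-SVP. The saddle point carries a C7-O8 bond order of 0.31 at the transition state, an O9-C2 bond order of 0.75 and an O8-C2 bond order of 0.65. Around the ring, the remaining bond shows a C7-O9 bond order of 1.10. On the oxygens we note O9 with a charge of -0.46 e at the reactant end of the path, and beside it O9 with a charge of -0.37 e at the transition state. The partner oxygen has O8 with a charge of -0.19 e at the reactant end of the path, and beside it O8 with a charge of -0.30 e at the transition state.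

Now we put the bond orders on one scale. C7-O8 stands at 33% of its change in bond order, and O9-C2 stands at 63% of its change in bond order. O8-C2 stands at 46% of its change in bond order. Alongside these figures we write a synchronicity of 0.83 at the transition state. On average the three forming and breaking bonds stand at 47% of their change in bond order at the transition state. On the look of the saddle point, the blind forecast that the transition state would be central holds: the transition state is central.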